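The forecaster could see the two structures, the bonds that change, the level, the medium and what was asked, and it could see no number of the calculation. The reaction as drawn is `Cl[C:1]([CH:3]=[C:4]=[O:8])=[O:6].C[Si](C)(C)[C:7]#[CH:5]>>C[Si](C)(C)[c:7]1[c:4](=[O:8])[cH:3][c:1](Cl)[o:6][cH:5]1`. The step drawn here, read from left to right, is a [4+2] cycloaddition of an alpha-oxoketene with an alkyne to a 4H-pyran-4-one. Partner A is `[O:8]=[C:4]=[CH:3][C:1](=[O:6])Cl`, which bears C1, C3, C4, O6 and O8, and partner B is `[CH:5]#[C:7][Si](C)(C)C`, which bears C5 and C7.

Read the drawing the way you would read a scheme at your desk. In partner A, C4 carries O8, C3 links C4 to C1, and C1 carries the chlorine and O6. In partner B, C7 carries the trimethylsilyl group and C5 is the hydrogen-bearing end of the triple bond. Two new bonds form, O6-C5 and C4-C7. The product is a six-membered ring.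

The forecaster reasoned that O8 should pull density from the ketene carbon C4 and leave it strongly electrophilic. It expected the silyl-bearing carbon C7 to attack C4 and O6 to reach C5 only afterwards. The forecaster expected C4-C7 to be the shorter forming bond at the transition state and O6-C5 to be still long. The forecaster argued that an alkyne should react less readily than an alkene and that the ketene should pay for giving up its conjugation. It expected the strong polarization of the two partners to pull the barrier down again. The forecaster pictured the ketene only partly bent at the saddle point and the new ring not yet formed. The forecaster judged the transition state to be central between reactants and product.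

Now for the calculation. The level is ωB97M-V/def2-TZVP//B3LYP-D3(BJ)/def2-SVP in the gas phase and the energies are given in electronic energy, unless something else is named; a barrier is counted from the separated molecules. The first thing to look at is how the orbitals of the two partners pair up. The gap from the HOMO of partner A to the LUMO of partner B at B3LYP-D3(BJ)/def2-SVP, 8.4 eV, is larger than the gap from the HOMO of partner B to the LUMO of partner A at B3LYP-D3(BJ)/def2-SVP, 5.1 eV.

What does it cost to bend the two molecules into shape, and what comes back once they touch? The 22.6 kcal/mol of electronic energy to distort partner A, the 9.2 kcal/mol of electronic energy to distort partner B and the electronic interaction energy of -19.3 kcal/mol between them add up to the barrier of 12.5 kcal/mol in electronic energy above the separated molecules at B3LYP-D3(BJ)/def2-SVP in the gas phase. A synthetic chemist also asks what a solvent does to the climb. Going from the gas phase to the SMD (solvation model based on density) continuum model of acetonitrile at B3LYP-D3(BJ)/def2-SVP, in electronic energy, raises the barrier, counted from the separated molecules, by 1.3 kcal/mol. The second solvent gets the same treatment: going from the gas phase to the SMD (solvation model based on density) continuum model of toluene at B3LYP-D3(BJ)/def2-SVP, in electronic energy, moves the barrier, counted from the separated molecules, by 0.6 kcal/mol, which counts as about the same. For the overall change, the calculation arrives at a -42.2 kcal/mol reaction energy in electronic energy between the separate, relaxed molecules of the two sides at ωB97M-V/def2-TZVP//B3LYP-D3(BJ)/def2-SVP in the gas phase.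

How high is the climb across the methods tried? On the geometries optimised at B3LYP-D3(BJ)/def2-SVP, the saddle point's and those of the minima on both sides, the barrier in electronic energy above the separated molecules in the gas phase comes to 12.5 kcal/mol at B3LYP-D3(BJ)/def2-SVP, 10.7 kcal/mol at B3LYP-D3(BJ)/6-31G(d), 15.7 kcal/mol at M06-2X/6-31G(d), 19.1 kcal/mol at ωB97X-D/6-311+G(d,p) and 20.0 kcal/mol at ωB97M-V/def2-TZVP. The blind forecast of 24.0 kcal/mol for the barrier in electronic energy above the separated molecules at ωB97M-V/def2-TZVP//B3LYP-D3(BJ)/def2-SVP in the gas phase lies 4.0 kcal/mol over the calculated value.

Next comes the saddle point itself, starting with the carbon-carbon bond. The optimised structure has C4-C7 measuring 1.98 Å at the transition state. The forecast of 2.05 Å for C4-C7 is 0.07 Å longer than the calculated value and counts as a hit. The carbon-oxygen bond comes next, with O6-C5 measuring 2.31 Å. The forecast of 2.55 Å for O6-C5 is 0.24 Å longer than the calculated value. For scale, the path closes with O6-C5 measuring 1.37 Å at the product end of the path and C4-C7 measuring 1.48 Å.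

Charges are IAO charges and bond orders are Wiberg bond orders in the IAO basis, at B3LYP-D3(BJ)/def2-SVP. How far have the two new bonds come at the saddle point? The computed structure has a bond order of 0.41 for C4-C7 at the transition state and a bond order of 0.12 for O6-C5. C4-C7 has covered 39% of the way to its product bond order, and O6-C5 has covered 11% of the way to its product bond order. Inside partner A the structure has a bond order of 1.24 for C1-C3, a bond order of 1.41 for C3-C4 and a bond order of 1.89 for O8-C4. The alkyne of partner B has a bond order of 2.50 for C5-C7. On average the two forming bonds stand at 25% of their change in bond order. The blind forecast that the transition state would be central does not hold: the saddle point is early.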